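`COC(=O)C[C:7]#[N+:5][S-:6].CS[CH:8]=[CH2:3]>>COC(=O)C[C:7]1=[N:5][S:6][CH2:3][C@@H:8]1SC`

`COC(=O)C[C:7]#[N+:5][S-:6].c1csc([CH:8]=[CH2:3])n1>>COC(=O)C[C:7]1=[N:5][S:6][CH2:3][C@@H:8]1c1nccs1`

The pair shown is made of two reactions of a single class: from left to right as drawn, a 1,3-dipolar cycloaddition of a nitrile sulfide to an alkene each time.

The single change between the two drawings is the group on C8: a methylthio group, bonded through its sulfur atom, in the methylthio member, and a thiazol-2-yl ring, bonded through the ring carbon between its nitrogen and sulfur atoms, in the thiazol-2-yl member. On the left-hand side of each reaction stand two molecules. One is the nitrile sulfide, in which a methyl ester group is joined through a methylene carbon to C7, C7 is triply bonded to N5, and N5 carries a positive formal charge and S6 a negative one. The other is the alkene, with C8 doubly bonded to the terminal carbon C3. The right-hand side of each reaction is a single molecule with a five-membered ring and no formal charges. Its ring atoms are C7, N5, S6, C3 and C8. In both members the new bonds are C7-C8 and S6-C3. C8-C3 drops to a single bond, and C7-N5, drawn triple on the left, is drawn double on the right. The varied group stands directly on C8 on both sides, and C8 is an atom whose bonds change: an alkene carbon on the left, a ring carbon bonded to C7 and C3 on the right.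

A reaction energy is, for both members, the difference between the separate, relaxed molecules of the two sides, left-hand side subtracted from right-hand side; the structures of reactants and products were optimised once, at B3LYP-D3(BJ)/def2-SVP, and both levels use them; lower means more negative or less positive, and a lower member is named only where the two differ by more than 1.0 kcal/mol; the four reaction energies are electronic energies, computed for the gas phase.

For the reaction energy at B3LYP-D3(BJ)/def2-SVP the calculation returns -48.6 kcal/mol for the methylthio member and -45.4 kcal/mol for the thiazol-2-yl member, so that the methylthio member lies 3.2 kcal/mol lower.

The methylthio member's reaction energy at B3LYP-D3(BJ)/def2-TZVP amounts to -44.5 kcal/mol, the thiazol-2-yl member's to -41.6 kcal/mol; the two differ by 2.9 kcal/mol, with the methylthio member the lower.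

Subtracting the methylthio member's reaction energy from the thiazol-2-yl member's gives the energy of a formal exchange: the thiazol-2-yl member's reaction forwards, the methylthio member's backwards.

As the level changes, the methylthio member's reaction energy shifts by +4.1 kcal/mol, the thiazol-2-yl member's by +3.8 kcal/mol; the difference was +3.2 kcal/mol and becomes +2.9 kcal/mol: a change of 0.3 kcal/mol.

For 1,131 pairs from 621 reactions of the class, the median sizes are 3.6 kcal/mol for the shift of a reaction energy and 0.5 kcal/mol for the change of a difference; in eight pairs out of ten the change stays at 1.1 kcal/mol or less; a lower member is named at B3LYP-D3(BJ)/def2-SVP in 879 pairs; at B3LYP-D3(BJ)/def2-TZVP that member stays lower in 820, gives way in none, and the call is too close in 59; that count includes this pair.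

If the pair is a new one of this class, no correction is applied: the difference at B3LYP-D3(BJ)/def2-SVP is taken over at B3LYP-D3(BJ)/def2-TZVP, and eight times out of ten that misses by 1.1 kcal/mol or less; the ranking is kept in 820 of 879 ranked pairs; single reaction energies are shifted at least twice as much, 3.6 kcal/mol against 0.5 kcal/mol in the median; agreement between the two settings is counted; the accuracy of either level is a separate matter.

This pair's own difference changes by 0.3 kcal/mol between the two settings, within the rule's 1.1 kcal/mol; at B3LYP-D3(BJ)/def2-SVP as at B3LYP-D3(BJ)/def2-TZVP, the lower reaction energy belongs to the methylthio member.

How often such an estimate holds was counted on some computed cases of the class; for further cases it may hold less often.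

The reaction energies are better taken from ωB97M-V/def2-TZVP, which on the same geometries gives -54.7 kcal/mol for the methylthio member and -53.7 kcal/mol for the thiazol-2-yl member. By those values the two reaction energies are too close to rank.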